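Here is the coupling step as drawn: `[Pd+:2]([c:6]1cn(c(n(c1=O)CC#C)=O)Cc1nnn(c1)-c1ccc(cc1)F)(<-[P:3](C(C)(C)C)(C)C(C)(C)C)<-[OH:1][B-:5](O)([c:4]1ccc(F)cc1)O>>[Pd:2]([c:4]1ccc(F)cc1)(<-[P:3](C)(C(C)(C)C)C(C)(C)C)(<-[OH:1][B:5](O)O)[c:6]1cn(Cc2cn(-c3ccc(cc3)F)nn2)c(=O)n(CC#C)c1=O`. Begin at the fluorophenyl ring at the tail of the substrate, step through the triazole it sits on and along the methylene behind that, and you reach a nitrogen of the pyrimidinedione ring. The other ring nitrogen carries a propargyl group, and ring carbon C6 is bonded to Pd2. The phosphine is di-tert-butylmethylphosphine, bound through P3. The remaining drawn neighbour of Pd2 is O1, a hydroxyl oxygen on B5, and B5 also holds further hydroxyls and another fluorophenyl ring through C4. The step is an aryl transfer from boron to palladium (a transmetalation). In this step, C4 leaves B5 for Pd2. The drawing leaves it out, but C4 bridges B5 and Pd2 from the start. Both energies and geometries were obtained with OrbMol v2, a neural network potential.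

The forecaster took the metal for a cationic square-planar centre with C4 already parked in the fourth site, opposite P3, so that the ring of Pd2, O1, B5 and C4 existed and no ligand had to leave. The forecaster counted the electron-rich tetrahedral boronate, the electrophilic metal sharpened by the pyrimidinedione ring, and the relief of boron relaxing to a neutral trigonal boric acid as pushing the barrier down. Against that stood a receiving site weakened by the phosphine opposite it, the strained ring, and the ipso carbon having to pyramidalise while it bridged the atoms. The forecaster also reckoned that, in the gas phase, ion pairing inside the molecule and an arene contact with the metal already stabilised the start. That balance pointed to a barrier lower than for a neutral palladium hydroxide route, yet still a real one. The saddle point was pictured as central to slightly late, with the bond from Pd2 to C4 almost formed and C4-B5 stretched only moderately.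

Counting starts at the starting form, in gas-phase electronic energy, unless said otherwise. The calculation puts the step at a barrier of 12.8 kcal/mol in electronic energy. The path started from one starting conformer. The forecast of 11.0 kcal/mol for the barrier in electronic energy ended up 1.8 kcal/mol too low. The profile also carries a free energy barrier of 11.6 kcal/mol at 298 K (low modes after Grimme) and 13.8 kcal/mol in electronic energy for the reverse step. The end lies 1.0 kcal/mol below the start in electronic energy, and in free energy at 298 K, the end minus the start is -2.7 kcal/mol. At the transition state C4 stands opposite P3, and O1 opposite C6. Pd2-C4 runs from 2.35 Å in the first minimum to 2.16 Å at the saddle and to 2.03 Å in the second minimum. The guess of 2.20 Å for the forming bond at the transition state came out 0.04 Å too long. In the first minimum C4-B5 is 1.65 Å, at the transition state 2.02 Å. For the breaking bond at the saddle point the guess was 1.90 Å, 0.12 Å too short. The angle C6-Pd2-C4 reads 87° at the saddle, against 102° in the first minimum and 81° in the second minimum. Pd2-C6 is 1.98 Å at all three points. The sum of the three oxygen-boron-oxygen angles at B5 moves from 329° through 342° in the transition state to 360°. The potential mimics ωB97M-V/def2-TZVPD. Pd2-P3 is 2.27 Å in the first minimum, 2.32 Å at the saddle and 2.40 Å in the second minimum. Only this one step of the cycle was computed.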